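I start from the drawing: `COC(=O)C1(C(=O)OC)CC[C:8](=[O+:7][O-:3])[CH2:4]C1>>COC(=O)C1(C(=O)OC)CC[C:8]([O:7][OH:3])=[CH:4]C1`. The ring has six atoms. C8 is a ring atom and carries O7, which bears the positive charge. O3 stands at the end of that chain and bears the negative charge. C4 is the ring methylene next to C8, and it holds H4. Two methyl ester groups share the ring carbon three bonds from C8 in either direction.

The step drawn here, read from left to right, is a 1,4-shift of a hydrogen from the syn alkyl group of a carbonyl oxide to its end oxygen.

What has to change? The H4-C4 bond breaks. The H4-O3 bond forms. C4-C8 rises to a double bond, and C8-O7 drops to a single bond.

I fix the structures now. The saddle point and the minima on both sides were optimised at B3LYP-D3(BJ)/def2-SVP, and every other level is a single point on those geometries. Two questions stay open. How high is this saddle point? How much does the number differ from level to level?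

Unless something else is named, barriers are counted from the minimum at the reactant end of the path and given in electronic energy, in the gas phase, at B3LYP-D3(BJ)/def2-SVP. On the optimised structures the calculation gives a 15.1 kcal/mol barrier in electronic energy above the minimum at the reactant end of the path at B3LYP-D3(BJ)/def2-SVP in the gas phase. I take that as my reference and turn to the single points, writing each one down before I compare anything. The first yields a 16.7 kcal/mol barrier in electronic energy above the minimum at the reactant end of the path at M06-2X/6-31G(d)//B3LYP-D3(BJ)/def2-SVP in the gas phase. The second brings a 15.8 kcal/mol barrier in electronic energy above the minimum at the reactant end of the path at M06-2X/def2-TZVP//B3LYP-D3(BJ)/def2-SVP in the gas phase. The third comes out as a 13.2 kcal/mol barrier in electronic energy above the minimum at the reactant end of the path at PBE0-D3(BJ)/def2-SVP//B3LYP-D3(BJ)/def2-SVP in the gas phase.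

Now the two ends of the path. How do the minima stand against each other? I begin again on the optimised structures, with a -18.3 kcal/mol reaction energy in electronic energy between the minima at the two ends of the path at B3LYP-D3(BJ)/def2-SVP in the gas phase. The first single point yields a -20.4 kcal/mol reaction energy in electronic energy between the minima at the two ends of the path at M06-2X/6-31G(d)//B3LYP-D3(BJ)/def2-SVP in the gas phase. The second brings a -22.7 kcal/mol reaction energy in electronic energy between the minima at the two ends of the path at M06-2X/def2-TZVP//B3LYP-D3(BJ)/def2-SVP in the gas phase. The third comes out as a -18.9 kcal/mol reaction energy in electronic energy between the minima at the two ends of the path at PBE0-D3(BJ)/def2-SVP//B3LYP-D3(BJ)/def2-SVP in the gas phase.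

Back to the barriers, each set beside my reference, in the same order. For the first single point, from B3LYP-D3(BJ)/def2-SVP to M06-2X/6-31G(d)//B3LYP-D3(BJ)/def2-SVP the barrier, counted from the minimum at the reactant end of the path, rises by 1.6 kcal/mol; both barriers are in electronic energy in the gas phase. I go on to the second: from B3LYP-D3(BJ)/def2-SVP to M06-2X/def2-TZVP//B3LYP-D3(BJ)/def2-SVP the barrier, counted from the minimum at the reactant end of the path, moves by 0.7 kcal/mol: the two values count as about the same; both barriers are in electronic energy in the gas phase. That leaves the third, and from B3LYP-D3(BJ)/def2-SVP to PBE0-D3(BJ)/def2-SVP//B3LYP-D3(BJ)/def2-SVP the barrier, counted from the minimum at the reactant end of the path, falls by 1.9 kcal/mol; both barriers are in electronic energy in the gas phase.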